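Let us put the step on the board and take it slowly: `[c:5]1([n:11][n:8][c:1]([n:6][n:3]1)C)-c1ccc(cc1)C(N[C@H]1C[C@@H](C1)CON)=O.[CH:9]1[C@@H]2CC[C@H]([CH:4]=1)C2>>O=C(N[C@H]1C[C@H](CON)C1)c1ccc(cc1)[C@@:5]12[N:3]=[N:6][C@:1]([C@@H:4]3[C@H]4CC[C@H](C4)[C@H:9]13)(C)[N:8]=[N:11]2`.

The forecaster reasoned that the electron-poor tetrazine should react across its ring carbons C1 and C5 with the alkene carbons C4 and C9. As drawn, the step is a cycloaddition of an alkene to a tetrazine, as far as the bicycle that still holds nitrogen. The forecaster was shown the structures, the changing bonds, the method and what was asked, but no number.

We can read the drawn change straight off the board. C1 carries the methyl group. C5 carries the aryl ring with its amide. Two bonds form, C5-C9 and C1-C4. C9-C4 drops to a single bond, and so do C1-N8, C1-N6, N11-C5 and C5-N3. N8-N11 and N3-N6 rise to double bonds. In the product C1 and C5 each hold four single bonds.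

Now the forecaster's thinking on the height of the barrier. The forecaster reasoned that the tetrazine would offer a low-lying empty orbital with large coefficients at its ring carbons. It reasoned that the pyramidalised alkene would bring a raised filled orbital. The forecaster expected the ring to pay for giving up its ring conjugation. The forecaster assumed that the alkene and the good orbital match would make up for that cost. The attraction between the two partners should also be given up on reaching the transition state. That loss should lift the barrier, the forecaster argued. The forecaster concluded with a single figure for the barrier.

On the forming bonds, the forecaster expected a mildly uneven transition state. The methyl group was thought to stand little in the way at C1. The forecaster reasoned that the aryl group at C5 would lose its conjugation with the ring as C5 pyramidalised. C5 could keep that conjugation for longer if bonding went further at C1, the forecaster reasoned. The aryl group should also stabilise the electron density developing at C5. The forecaster expected each forming bond to have its own length at the transition state, with C1-C4 slightly shorter than C5-C9.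

We now turn to the calculation. The neural network potential OrbMol v2 produced both geometries and energies. The potential was fitted to ωB97M-V/def2-TZVPD. A small network taught on similar steps at the potential's target DFT level corrected both geometries and energies. For the energies, gas-phase electronic energy is meant, counted from the two partners' complex.

The height of the step comes out as a 14.9 kcal/mol barrier. The blind forecast of 15.0 kcal/mol for the barrier proved 0.1 kcal/mol too high. For the step as a whole, the calculation arrives at an energy change of -21.8 kcal/mol, between the two end minima. Just one starting arrangement and conformer of the partners was followed.

Next we look inside the saddle point, with one word on terms: the charges and the Wiberg bond orders were computed with GFN2-xTB. The two forming bonds carry a C5-C9 bond order of 0.27 in the transition structure and a C1-C4 bond order of 0.30. The alkene bond stands at a C9-C4 bond order of 1.52. Around C5 we read an N11-C5 bond order of 1.25 and a C5-N3 bond order of 1.21. Around C1 we read a C1-N8 bond order of 1.25 and a C1-N6 bond order of 1.22. The two nitrogen pairs show an N8-N11 bond order of 1.51 and an N3-N6 bond order of 1.56.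

On the charges of the two partners, the substrate has taken up electron density at the transition state and the norbornene has given up electron density at the transition state.

Last come the lengths of the two new bonds. The product has C5-C9 of length 1.56 Å at the end of the path and C1-C4 at 1.55 Å at the product end. The transition state has C5-C9 at 2.19 Å. The forecast of 2.27 Å for C5-C9 ended up 0.08 Å too long. The other forming bond appears in the same structure, with a C1-C4 distance of 2.15 Å at the saddle. The forecast of 2.20 Å for C1-C4 ended up 0.05 Å too long.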